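The methoxy member: `CO[C:11]1=[CH:6][C@H:10]2[O:3][C:8](=O)[C@@H:4]1[C:2](OC)=[C:1]2C>>CO[c:11]1[cH:6][cH:10][c:1](C)[c:2](OC)[cH:4]1.O=[C:8]=[O:3]`

The bromo member: `CO[C:11]1=[CH:6][C@H:10]2[O:3][C:8](=O)[C@@H:4]1[C:2](Br)=[C:1]2C>>CO[c:11]1[cH:6][cH:10][c:1](C)[c:2](Br)[cH:4]1.O=[C:8]=[O:3]`

As drawn, from left to right, either reaction is a retro-Diels-Alder loss of carbon dioxide from the bicyclic adduct of a 2-pyrone and an alkyne.

Single change between the two: on C2 the methoxy member carries a methoxy group, the bromo member a bromine atom. Everything else in the drawings is identical. Each reactant has two bridgeheads, C4 and C10, each with one hydrogen, and three bridges of two atoms run between them. One bridge is C11-C6, drawn as a double bond, with a methoxy group on C11 in both members. Another is C2-C1, also drawn double, with a methyl group on C1. The third is O3-C8, where C8 also bears the carbonyl oxygen. Each ring of the bicycle has six atoms. Two bonds break, the same two in both members: C4-C8 and C10-O3. No new bond forms between atoms that were apart. The varied group sits on C2, an atom with no breaking bond of its own, directly next to C4; C1 stands between C2 and C10. The O3-C8 bridge leaves with its carbonyl oxygen as carbon dioxide. The six carbons C4, C2, C1, C10, C6 and C11 stay behind as the benzene ring of the other product, which keeps the methoxy group on C11, the methyl group on C1 and the varied group on C2.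

The geometries come from B3LYP-D3(BJ)/def2-SVP for both levels; the two barriers have the same kind of zero: the reactant at its lowest located minimum; every barrier below is an electronic energy in the gas phase; two barriers that lie 1.0 kcal/mol or less apart count as too close to call. The barriers at B3LYP-D3(BJ)/def2-SVP are 9.8 kcal/mol for the methoxy member and 13.7 kcal/mol for the bromo member: the two lie 3.9 kcal/mol apart, and the methoxy member has the lower barrier. At ωB97M-V/def2-TZVP one finds a barrier of 13.9 kcal/mol for the methoxy member and of 18.5 kcal/mol for the bromo member: the methoxy member has the lower barrier, by 4.6 kcal/mol. The methoxy member's barrier moves by +4.1 kcal/mol from B3LYP-D3(BJ)/def2-SVP to ωB97M-V/def2-TZVP, the bromo member's by +4.8 kcal/mol; with its sign, as the bromo member's barrier less the methoxy member's, the gap reads +3.9 kcal/mol and then +4.6 kcal/mol: a move of 0.7 kcal/mol. Across 329 counted pairs of 247 reactions in this class, by size, the median move is 4.9 kcal/mol for a barrier and 0.2 kcal/mol for a gap, and eight gaps of ten move by 0.4 kcal/mol or less; of the 129 pairs whose gap is called at B3LYP-D3(BJ)/def2-SVP, the order at ωB97M-V/def2-TZVP is the same in 118, the reverse in none and too close to call in 11; the class's count takes in this pair too. With a further pair of the class in view, the gap at B3LYP-D3(BJ)/def2-SVP stands for the gap at ωB97M-V/def2-TZVP, give or take 0.4 kcal/mol in eight cases of ten; a single barrier is another matter: its median move, 4.9 kcal/mol, is at least twice the gap's, 0.2 kcal/mol; how true either level is lies outside these numbers. The gap of this pair moves by 0.7 kcal/mol, which lies beyond the 0.4 kcal/mol that covers eight cases of ten; the order of the two holds, with the methoxy member the lower at B3LYP-D3(BJ)/def2-SVP as at ωB97M-V/def2-TZVP.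

How often such an estimate holds was counted on some computed cases of the class; for further cases it may hold less often.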